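Question: how high is the barrier for the ring closure between `C[C:4]#[N+:9][O-:7]` and `[CH2:6]=[CH:8]COC`, and from where and with what method is that number counted?

Read the drawn structures. C4 carries a methyl group and is joined to N9, which bears a formal positive charge next to the negatively charged O7. In the alkene, C6 is an unsubstituted methylene end, while C8 carries the methoxymethyl group. C4-C6 forms and O7-C8 forms, so a five-membered ring with the side chain next to oxygen results, `COC[C@@H]1CC(C)=NO1`.

The forecaster reasoned that the methyl group on the dipole would change the climb only slightly. It reasoned that the methoxymethyl group, being unconjugated with the double bond, should neither help nor hinder the alkene. The forecaster concluded that the climb would be the ordinary one for an unactivated alkene. It expected a strong release of energy, since two pi bonds would be traded for two sigma bonds and the charge separation would vanish.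

Now the convention: what follows is electronic energy at ωB97M-V/def2-TZVP on geometries from B3LYP-D3(BJ)/def2-SVP in the gas phase wherever nothing else is named, with each barrier counted from the separated molecules. For the saddle point with its ring of five reacting atoms the calculation finds a barrier of 14.2 kcal/mol in electronic energy above the separated molecules at ωB97M-V/def2-TZVP//B3LYP-D3(BJ)/def2-SVP in the gas phase. The blind forecast of 13.0 kcal/mol for the barrier in electronic energy above the separated molecules at ωB97M-V/def2-TZVP//B3LYP-D3(BJ)/def2-SVP in the gas phase was 1.2 kcal/mol too low, which counts as a hit. Across the whole step the computed result is a reaction energy of -51.2 kcal/mol in electronic energy between the separate, relaxed molecules of the two sides at ωB97M-V/def2-TZVP//B3LYP-D3(BJ)/def2-SVP in the gas phase. On this second quantity, the blind forecast of -45.0 kcal/mol for the reaction energy in electronic energy between the separate, relaxed molecules of the two sides at ωB97M-V/def2-TZVP//B3LYP-D3(BJ)/def2-SVP in the gas phase was 6.2 kcal/mol too high.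

The starting point of the count comes next. With the other zero the same saddle point shows a barrier of 19.1 kcal/mol in electronic energy above the complex of the two partners at ωB97M-V/def2-TZVP//B3LYP-D3(BJ)/def2-SVP in the gas phase. At the level of the geometry, counted from the complex of the two partners the barrier in electronic energy at B3LYP-D3(BJ)/def2-SVP in the gas phase is 6.9 kcal/mol higher than counted from the separated molecules. The depth of the complex is no sharp number here: in a double-zeta basis close partners borrow each other's basis functions, and that lowers both the complex and the transition state by a few kcal/mol against the separated molecules.

The method is the next setting: on the geometries optimised at B3LYP-D3(BJ)/def2-SVP, the saddle point's and those of the minima on both sides, the barrier in electronic energy above the separated molecules in the gas phase comes to 9.4 kcal/mol at B3LYP-D3(BJ)/def2-SVP, 12.1 kcal/mol at B3LYP-D3(BJ)/def2-TZVP, 16.8 kcal/mol at M06-2X/def2-TZVP and 14.2 kcal/mol at ωB97M-V/def2-TZVP. Of the shifts, set against B3LYP-D3(BJ)/def2-SVP, B3LYP-D3(BJ)/def2-TZVP//B3LYP-D3(BJ)/def2-SVP raises the barrier, counted from the separated molecules, by 2.7 kcal/mol, both in electronic energy in the gas phase. Likewise, set against B3LYP-D3(BJ)/def2-SVP, M06-2X/def2-TZVP//B3LYP-D3(BJ)/def2-SVP raises the barrier, counted from the separated molecules, by 7.4 kcal/mol, both in electronic energy in the gas phase.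

The medium is what remains. For one continuum, going from the gas phase to a conductor-like polarizable continuum model of toluene at B3LYP-D3(BJ)/def2-SVP, in electronic energy, raises the barrier, counted from the separated molecules, by 1.1 kcal/mol. For the other, going from the gas phase to a conductor-like polarizable continuum model of acetonitrile at B3LYP-D3(BJ)/def2-SVP, in electronic energy, raises the barrier, counted from the separated molecules, by 2.1 kcal/mol.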